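`[H]/[N:4]=[CH:6]/[N:7](N)[CH2:5]C`

What happens to the barrier of this step when the calculation changes, and how much room do I leave for the next step of its kind? Start with the drawing, where an ethyl group and an amino group sit on N7, next to C6: `[H]/[N:4]=[CH:6]/[N:7](N)[CH2:5]C>>C[CH2:5][NH:4]/[CH:6]=[N:7]/N`. In this step, as in every member of its class, a carbon-nitrogen bond forms, a carbon-nitrogen bond breaks, a carbon-nitrogen single bond becomes a double bond and a carbon-nitrogen double bond becomes a single bond; the members are steps that start from one molecule, all from two public data sets and recomputed here. In the steps of one class the same bonds change and the same ones share an atom; the members have at most 9 non-hydrogen atoms. Now take the atoms one at a time. The reactant is a single open-chain molecule whose backbone runs from N4 through C6 to N7. N4 bears one hydrogen and is double-bonded to C6. C6 bears one hydrogen of its own and a single bond to N7. N7 has three single bonds and no hydrogen: one to C6, one to the amino group and one to C5. C5 is the methylene carbon of the ethyl group, and it stands three bonds from N4, along the path through N7 and C6. In this step C5-N7 breaks and C5-N4 forms. N7-C6 rises to a double bond and C6-N4 drops to a single bond. At the saddle point the reacting atoms C5, N4, C6 and N7 form a ring of four atoms. The product is again an open chain, with the ethyl group now on N4 beside its hydrogen, and N7 bearing the amino group and its new double bond to C6. Counted from the minimum at the reactant end of the path: electronic energies, gas phase, geometries from B3LYP-D3(BJ)/def2-SVP throughout. Between B3LYP/def2-SVP and B3LYP-D3(BJ)/def2-SVP this step's barrier moves by -0.4 kcal/mol: from 72.4 kcal/mol to 72.0 kcal/mol. For that change the class's median is 0.0 kcal/mol over 83 steps computed alike; eight of ten lie between -0.8 kcal/mol and +0.7 kcal/mol; this step lies inside that span. In the median the class hardly moves, by 0.0 kcal/mol: what matters is the allowance; for a next step computed alike expect the barrier at B3LYP-D3(BJ)/def2-SVP within 0.8 kcal/mol of its barrier at B3LYP/def2-SVP plus the class's median: in the class itself that held for eight of ten or more of the steps. 0.4 kcal/mol is this step's miss with nothing added, 0.4 kcal/mol its miss with the median added (72.4 kcal/mol gives 72.4 kcal/mol, against 72.0 kcal/mol at B3LYP-D3(BJ)/def2-SVP); the second is within the allowance. This step is itself among the 83 steps counted.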